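`C=[C:3](C)[NH:5][CH:9]=[O:6]`

Two groups sit on the nitrogen N5 in `C=[C:3](C)[NH:5][CH:9]=[O:6]>>[H]/[N:5]=[CH:9]/[O:6][C:3](=C)C`: an isopropenyl group joined through C3 and a formyl group joined through C9, with one hydrogen completing the nitrogen. Sorted by what happens to the bonds, this step stands with steps that start from one molecule, from two public data sets, recomputed alike, in which likewise a carbon-oxygen bond forms, a carbon-nitrogen bond breaks, a carbon-nitrogen single bond becomes a double bond and a carbon-oxygen double bond becomes a single bond. For the class it counts which bonds change and which of them share an atom, nothing else in the molecule; no member has more than 10 non-hydrogen atoms. The starting molecule is a formamide and, through the alkene on its nitrogen, an enamide. C3 bears a methyl group and a double bond to a methylene end, and its remaining bond runs to N5. C9 bears one hydrogen and a double bond to O6, the one oxygen in the molecule. Both molecules are drawn neutral, with no formal charge on any atom. The isopropenyl group passes from the nitrogen to the formyl oxygen, across the formyl carbon. N5-C3 breaks and C3-O6 forms in the same step. N5-C9 rises to a double bond, and C9-O6 drops to a single bond. At the saddle point C3, N5, C9 and O6 form a ring of four atoms. The product is an open-chain imidate: O6 now links C9 to C3, and N5 bears one hydrogen and a double bond to C9. Barriers from the minimum at the reactant end of the path, in electronic energy, in the gas phase, on geometries optimised at B3LYP-D3(BJ)/def2-SVP. This step's barrier reads 68.2 kcal/mol at B3LYP-D3(BJ)/def2-SVP and 65.3 kcal/mol at ωB97M-V/def2-TZVP, a move by -2.9 kcal/mol. That move has a median of -1.3 kcal/mol in its class (122 steps computed alike) and runs from -2.6 kcal/mol to +2.0 kcal/mol in eight of ten: this step lies under the lower end of that span. The class's median move, -1.3 kcal/mol, is smaller than the allowance, so it is the allowance that counts; what carries over to a next step computed alike is the barrier at B3LYP-D3(BJ)/def2-SVP plus the class's median, with an allowance of 3.3 kcal/mol, as an estimate of the barrier at ωB97M-V/def2-TZVP: eight of ten or more of the counted steps lay inside. This step's own barriers, 68.2 kcal/mol at B3LYP-D3(BJ)/def2-SVP and 65.3 kcal/mol at ωB97M-V/def2-TZVP, differ by 2.9 kcal/mol; adding the median gives 66.9 kcal/mol and leaves 1.6 kcal/mol: within the allowance; the allowance is the longer of the span's two sides from the median, so a step beyond the end nearer the median can still lie within the allowance. The 122 steps counted include this step.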